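How high is the barrier to turning the imidazole on this pyrimidine? Here is the drawing: `[c:2]1(C)nc(N(C)Cc2ccccc2)[n:7][c:6](-[n:9]2[cH:1]cn[c:10]2[CH:4](C)C)[c:8]1[N+:5](=[O:3])[O-]`. The moving part is the bond N9-C6, which joins a nitrogen of the imidazole to a carbon of the pyrimidine. The step is a biaryl-type turn through the plane. Around N9-C6, C1 bears a hydrogen, C10 bears a branched alkyl carbon, N7 is bare and C8 bears a nitro group. Beyond the nitro group, C2 carries a methyl group, and the amino group with its methyl and benzyl arms sits on the far side of the pyrimidine. The structures and energies stem from OrbMol v2, a neural network potential.

The forecaster read this axis as a crowded one, with the nitro group wedged between the methyl on C2 and the imidazole, and took that nitro group to stand upright with little room to move aside. The forecaster then paired large with small for the passage through the flat form, with the isopropyl toward the lone pair of N7 and H1 toward the nitro-bearing C8, and judged this the easier route. The isopropyl was pictured turning H4 inward in the ring plane, with C4-H4 aimed at N7 and the methyl groups splayed away, for a tight but mildly favourable contact. The main cost was placed at H1 pressing on the nitrogen and oxygens of the upright nitro group, with the ring bonds splaying in relief. The wide exterior angles of the five-membered ring were taken to hold its substituents back, and some regained conjugation between N9 and the electron-poor pyrimidine was counted in favour of the flat form. On that reasoning the forecaster settled on a strongly twisted minimum, short of perpendicular, and a moderate barrier.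

The calculation then followed the imidazole round its bond to C6. The twist about N9-C6 moves from about 45° before the turn to 1° at the transition state and to about 45° after the turn. At the saddle point the torsion C10-N9-C6-C8 comes to -179°, and the angle N9-C6-N7 is 117° at all three points. Going through the plane brings C10 past N7 and C1 past C8. The passage with C10 facing C8 was not computed. Where C10 passes N7, the nearest approach is H4···N7 at 2.32 Å, and on the edge where C1 faces C8, the closest contact at the saddle point is H1···N5 at 2.21 Å. C10-C4 turns as well on the way, and a turn about C8-N5 comes with the motion.

The answer to the opening question comes next. Barriers start from the first minimum, as gas-phase electronic energy. The turn passes through a saddle point 4.9 kcal/mol above the start. One initial conformer stands behind the barrier. The end lies at 0.1 kcal/mol against the start, which counts as level. The potential stands in for ωB97M-V in def2-TZVPD. Set beside the forecast, the verdicts read as follows. The guess for the barrier, 8.5 kcal/mol, came out 3.6 kcal/mol too high, and the guess for the twist at the start, 68°, lay about 23° too wide.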